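What do people mean by the barrier of this step, and how high is it?

Let us first read the groups off the structures as drawn: `CC(=O)OC[C:7](=[CH2:6])[CH2:9][O:2][S@@:1](C)=O>>CC(=O)OC[C:7]([CH2:6][S@:1](C)(=O)=[O:2])=[CH2:9]`. On the left, S1 carries a methyl group and a second oxygen, and it is bonded to O2. O2 is bonded to the methylene carbon C9. C9 is joined to C7, which bears the branch with the acetate ester, and C7 is double-bonded to the terminal methylene carbon C6. On the right, that branch is still in place on C7, and sulfur is bonded to carbon.

As drawn, from left to right, this step is a [2,3] rearrangement of an allyl sulfinate to an allyl sulfone.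

Comparing the two sides, C6-S1 forms and C9-O2 breaks in the same step. C7-C9 rises to a double bond, C6-C7 drops to a single bond, and O2-S1 gains double-bond character. At the transition state the reacting atoms form a ring of five atoms.

Now for what one would expect from these structures alone. The forecaster reasoned that the sulfone should be clearly downhill from the sulfinate because of its short, polarized sulfur-oxygen bonds. The forecaster argued that the alkene would have to twist toward sulfur in the cyclic array. It thought that C9-O2 would break ahead of C6-S1 because the carbon-oxygen bond would be strong and the new carbon-sulfur bond long and weak. It expected the release of energy to lower the barrier somewhat against a thermoneutral analogue.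

Before any energy, one convention: what follows is electronic energy at ωB97M-V/def2-TZVP on geometries from B3LYP-D3(BJ)/def2-SVP in the gas phase wherever nothing else is named, with each barrier counted from the reactant at its lowest located minimum. The climb to the saddle point comes out as a 35.8 kcal/mol barrier in electronic energy above the reactant at its lowest located minimum at ωB97M-V/def2-TZVP//B3LYP-D3(BJ)/def2-SVP in the gas phase. The blind forecast of 30.0 kcal/mol for the barrier in electronic energy above the reactant at its lowest located minimum at ωB97M-V/def2-TZVP//B3LYP-D3(BJ)/def2-SVP in the gas phase came out 5.8 kcal/mol too low.

That is one number among several for one saddle point, so let us go through the kinds of energy in turn. The first stop is a 34.5 kcal/mol barrier in electronic energy with zero-point energy above the reactant at its lowest located minimum at ωB97M-V/def2-TZVP//B3LYP-D3(BJ)/def2-SVP in the gas phase. The next is a 34.3 kcal/mol barrier in enthalpy above the reactant at its lowest located minimum at ωB97M-V/def2-TZVP//B3LYP-D3(BJ)/def2-SVP in the gas phase.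

The free energy of activation is the difference in Gibbs free energy between the saddle point and the reactant, at a stated temperature and standard state. Its plainest form is a 35.0 kcal/mol barrier in free energy (harmonic, 1 atm) above the reactant at its lowest located minimum at ωB97M-V/def2-TZVP//B3LYP-D3(BJ)/def2-SVP in the gas phase. A new treatment of the vibrations gives a 34.7 kcal/mol barrier in free energy (low modes after Grimme, 1 atm) above the reactant at its lowest located minimum at ωB97M-V/def2-TZVP//B3LYP-D3(BJ)/def2-SVP in the gas phase. The other standard state gives a 35.0 kcal/mol barrier in free energy (harmonic, 1 M) above the reactant at its lowest located minimum at ωB97M-V/def2-TZVP//B3LYP-D3(BJ)/def2-SVP in the gas phase. With both changes in place we reach a 34.7 kcal/mol barrier in free energy (low modes after Grimme, 1 M) above the reactant at its lowest located minimum at ωB97M-V/def2-TZVP//B3LYP-D3(BJ)/def2-SVP in the gas phase.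

Now keep the structures and change the method. With the saddle point and the minima on both sides kept as optimised at B3LYP-D3(BJ)/def2-SVP, the barrier in electronic energy above the reactant at its lowest located minimum in the gas phase comes to 34.9 kcal/mol at B3LYP-D3(BJ)/def2-SVP, 39.5 kcal/mol at ωB97X-D/6-311+G(d,p), 41.9 kcal/mol at ωB97X-D/def2-SVP, 35.5 kcal/mol at ωB97X-D/def2-TZVP and 35.8 kcal/mol at ωB97M-V/def2-TZVP. Taking the shifts one at a time, going from B3LYP-D3(BJ)/def2-SVP to ωB97X-D/6-311+G(d,p)//B3LYP-D3(BJ)/def2-SVP, in electronic energy in the gas phase, raises the barrier, counted from the reactant at its lowest located minimum, by 4.6 kcal/mol. Then, going from B3LYP-D3(BJ)/def2-SVP to ωB97X-D/def2-SVP//B3LYP-D3(BJ)/def2-SVP, in electronic energy in the gas phase, raises the barrier, counted from the reactant at its lowest located minimum, by 7.0 kcal/mol. The third case is this: going from B3LYP-D3(BJ)/def2-SVP to ωB97X-D/def2-TZVP//B3LYP-D3(BJ)/def2-SVP, in electronic energy in the gas phase, moves the barrier, counted from the reactant at its lowest located minimum, by 0.6 kcal/mol, which counts as about the same.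

Finally, where does the step lead? The path ends with a -9.9 kcal/mol reaction energy in electronic energy between the minima at the two ends of the path at ωB97M-V/def2-TZVP//B3LYP-D3(BJ)/def2-SVP in the gas phase. The geometry's own method gives a 4.0 kcal/mol reaction energy in electronic energy between the minima at the two ends of the path at B3LYP-D3(BJ)/def2-SVP in the gas phase. The step also shows a -12.4 kcal/mol reaction energy in electronic energy between the separate, relaxed molecules of the two sides at ωB97M-V/def2-TZVP//B3LYP-D3(BJ)/def2-SVP in the gas phase. The blind forecast of -22.0 kcal/mol for the reaction energy in electronic energy between the separate, relaxed molecules of the two sides at ωB97M-V/def2-TZVP//B3LYP-D3(BJ)/def2-SVP in the gas phase came out 9.6 kcal/mol too low.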